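In `CCO[C:4]1=[CH:1][C:2](=O)[C@H:8]1C#N>>CCO/[C:4]([CH:1]=[C:2]=O)=[CH:8]/C#N` the bond that has to be broken is C2-C8, and what has to be made is a second bond along each of C2-C1 and C4-C8, two atom pairs already joined. As drawn, from left to right, this step is an electrocyclic ring opening of a cyclobutenone to a vinylketene.

The reactant `CCO[C:4]1=[CH:1][C:2](=O)[C@H:8]1C#N` is a four-membered ring of C1, C2, C4 and C8. C2 carries the carbonyl oxygen. C4 carries the ethoxy group and is double-bonded to C1, which bears one hydrogen. C8 is a stereocentre with a hydrogen and the cyano group, and it is joined to both C2 and C4.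

C2-C8 breaks, which opens the ring to the chain of `CCO/[C:4]([CH:1]=[C:2]=O)=[CH:8]/C#N`. C1-C4 drops to a single bond. C2-C1 rises to a double bond, and C2 now bears just C1 and the oxygen, each by a double bond. C4-C8 rises to a double bond, with the ethoxy group and the cyano group drawn on opposite sides of it.

Geometries from B3LYP-D3(BJ)/def2-SVP; on them electronic energies in the gas phase, barriers from the minimum at the reactant end of the path. 18.4 kcal/mol at B3LYP-D3(BJ)/def2-SVP, 16.5 kcal/mol at B3LYP-D3(BJ)/def2-TZVP: this step's barrier moves by -1.9 kcal/mol between the two. That move has a median of -1.4 kcal/mol in its class (96 steps computed alike) and runs from -1.9 kcal/mol to -1.1 kcal/mol in eight of ten: this step lies at the lower edge of that span. For a next step of this class computed alike: add the class's median to the barrier at B3LYP-D3(BJ)/def2-SVP and allow for 0.5 kcal/mol: in eight of ten or more of these steps the sum lay that near the barrier at B3LYP-D3(BJ)/def2-TZVP. Taken as it is, this step's barrier at B3LYP-D3(BJ)/def2-SVP misses the one at B3LYP-D3(BJ)/def2-TZVP by 1.9 kcal/mol; with the median added the sum reads 17.0 kcal/mol and misses by 0.5 kcal/mol: within the allowance. This step belongs to the 96 steps counted.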